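The reactant `N#C[C:6](=[O:9])[CH:2]=[O:8]` is a short chain. C6 is a ketone carbon: it carries a cyano group on one side, the double-bonded oxygen O9, and the formyl carbon C2 on the other side. C2 bears the hydrogen H2 and its own oxygen O8. The products are `[N-]=C=[C+:6][OH:9]` and carbon monoxide, `[O+:8]#[C-:2]`.

Which bonds must change? C2-C6 breaks, C2-H2 breaks, and O9-H2 forms. C2 keeps only O8 and leaves as carbon monoxide, while the hydrogen ends up on the ketone oxygen. The reacting atoms H2, C2, C6 and O9 make up a ring of four atoms at the transition state.

What would one expect from the structures alone? The forecaster reasoned that a carbene-like fragment plus carbon monoxide should stand high above the dicarbonyl, so that the barrier should be at least as high as that climb. It reasoned that a hydrogen shift across four centres would be costly and that the formyl bond to hydrogen would be hard to break. On the sequence, the forecaster thought that the hydrogen transfer would come first and that the carbon-carbon bond would lengthen afterwards. The forecaster expected the transition state to look like the products, with the hydrogen already across. With a hydrogen shift and then a separate scission, the path should in the forecaster's view run in two stages.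

Two conventions are needed to follow the path. For the energies, the level is B3LYP-D3(BJ)/def2-SVP in the gas phase and the energies are given in electronic energy, unless something else is named; a barrier is counted from the minimum at the reactant end of the path. For the bonds, by bond order is meant the Wiberg bond order in the IAO basis, by charge the IAO charge.

Where do the three bonds stand near the reactant end? The things to look at are the gap between O9 and H2, the length of the link between the two carbonyl carbons, and the formyl bond to hydrogen. The calculation gives this much: at 2% of the stretch of the path in which the bonds change the electronic energy at B3LYP-D3(BJ)/def2-SVP in the gas phase is 20.7 kcal/mol above the minimum at the reactant end of the path, with O9-H2 at 2.14 Å (bond order 0.01), C2-C6 at 1.72 Å (0.80), C2-H2 at 1.12 Å (0.88).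

Where does the top of the path lie? According to the calculation, the transition state lies at 64% of the stretch of the path in which the bonds change. On the position: the blind forecast that the transition state would be late does not hold: judged by how far the bond changes have come, the transition state is central.

How high is that top? The calculation gives a barrier of 55.4 kcal/mol in electronic energy above the minimum at the reactant end of the path at B3LYP-D3(BJ)/def2-SVP in the gas phase. With the same geometry it gives a barrier of 54.8 kcal/mol in electronic energy above the minimum at the reactant end of the path at ωB97M-V/def2-TZVP//B3LYP-D3(BJ)/def2-SVP in the gas phase. On the height: the blind forecast of 65.0 kcal/mol for the barrier in electronic energy above the minimum at the reactant end of the path at B3LYP-D3(BJ)/def2-SVP in the gas phase came out 9.6 kcal/mol too high.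

How do the two bonds to the hydrogen relate to one another? H2 lets go of one atom and takes hold of another, and the calculation finds that along the path C2-H2 and O9-H2 change together. For the carbon-carbon bond against the new bond to oxygen, the midpoints can be set side by side: C2-C6 reaches half of its change at 58% of the stretch of the path in which the bonds change, and O9-H2 reaches half of its change at 63% of that stretch. On the sequence: the blind forecast that O9-H2 would change before C2-C6 along the path stays open: the calculation does not settle it.

Does the path fall into separate parts? On the shape: the forecast that the path would run in two stages does not hold: along the path the bonds change in one stage.

What is left to look at near the product end? The same three distances again, now with the hydrogen on the oxygen side and carbon monoxide moving off: at 98% of the stretch of the path in which the bonds change the electronic energy at B3LYP-D3(BJ)/def2-SVP in the gas phase is 47.3 kcal/mol above the minimum at the reactant end of the path, with O9-H2 at 1.00 Å (bond order 0.73), C2-C6 at 2.46 Å (0.16), C2-H2 at 1.93 Å (0.11).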